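In `C[BH-:9](C)[N+:1](C1CC1)=[CH2:4]>>C[B:9](C)[N:1](C1CC1)[CH3:4]`, two methyl groups and the hydrogen H9 sit on B9, while N1 carries a cyclopropyl group and, through a double bond, the methylene carbon C4. The step drawn here, read from left to right, is a hydride shift from boron to carbon in the Lewis adduct of a borane and an imine. The step starts from the Lewis adduct of the borane and the imine, and the B-N bond stays; the saddle point and the path are computed here for that adduct alone, in the gas phase. The reactant `C[BH-:9](C)[N+:1](C1CC1)=[CH2:4]` is a neutral molecule with two formal charges, negative on the four-bonded B9 and positive on N1, and the two charged atoms are neighbours. H9 passes from B9 to C4: the H9-C4 bond forms and the B9-H9 bond breaks. C4-N1 drops to a single bond. With H9 in place, C4 is a methyl group on N1. The product `C[B:9](C)[N:1](C1CC1)[CH3:4]` bears no formal charge on any atom: B9 has three bonds, to its two methyl groups and N1, and N1 has three, to B9, C4 and the cyclopropyl group. The zero of every barrier is the reactant at its lowest located minimum; all barriers rest on electronic energies from B3LYP-D3(BJ)/def2-SVP; the structures are the gas-phase ones throughout, and a solvent model is laid on them in single-point calculations. This step's barrier stands at 27.7 kcal/mol in the gas phase and at 30.2 kcal/mol in a conductor-like polarizable continuum model of acetonitrile; that makes a shift of +2.5 kcal/mol. Taking the 108 counted steps of the class together, the median of the shifts is +2.7 kcal/mol, and +1.9 kcal/mol to +3.3 kcal/mol is the span of eight in ten; this step belongs to those counted and lies within that span. With a further step of the class in view, the barrier in the gas phase plus 2.7 kcal/mol serves as the estimate of the one in the conductor-like model of acetonitrile, in most cases within 0.8 kcal/mol, the farthest that the span runs from its median; the margin speaks of the shift alone and leaves open whether the continuum model is right. With this step's own numbers the rule reads 27.7 kcal/mol plus 2.7 kcal/mol, or 30.4 kcal/mol; computed in the conductor-like model of acetonitrile, the barrier is 30.2 kcal/mol, so that 0.2 kcal/mol lies between the two, inside the margin; with nothing added the gap would be 2.5 kcal/mol.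

How often such an estimate holds was counted on some computed cases of the class; for further cases it may hold less often.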